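`C[C:8](C)([NH:1]N)[C:7](C)(C)[CH3:6]`

Which bonds have to be made and broken among N1, C6, C7 and C8 in `C[C:8](C)([NH:1]N)[C:7](C)(C)[CH3:6]>>C[C:8](C)=[C:7](C)C.N[NH:1][CH3:6]`?

A carbon-nitrogen bond forms, a carbon-carbon bond breaks, a carbon-nitrogen bond breaks and a carbon-carbon single bond becomes a double bond: this step and the other members of its class, steps that start from one molecule, taken from two public data sets and computed anew, share this pattern of bonds. The sorting looks at the changing bonds and at which of them share an atom, at nothing beyond in the molecule; the members hold up to 10 non-hydrogen atoms.

What is the starting molecule? It is a substituted hydrazine, `C[C:7](C)([CH3:6])[C:8](C)(C)[NH:1]N`, with no formal charge on any atom. N1 bears one hydrogen and a terminal amino group, and its third bond goes to C8. C8 bears two methyl groups, and its fourth bond goes to C7. C7 bears three methyl groups, and the carbon of one of them is C6, which carries three hydrogens.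

How do the reacting atoms stand to one another as drawn? N1 sits on C8 and C6 sits on C7, and C8 and C7 are neighbours. N1 and C6 are therefore separated by those two carbons.

What happens to each bond? C7-C6 breaks, and C6-N1 forms. C8-N1 breaks in the same step, and C8-C7 rises to a double bond.

What shape do the reacting atoms take at the saddle point? There N1, C8, C7 and C6 form a ring of four atoms.

What comes out? One product is `C[C:8](C)=[C:7](C)C`, tetramethylethylene, with two methyl groups on each of C8 and C7. The other is `[CH3:6][NH:1]N`, methylhydrazine, in which N1 bears C6 as its methyl group.

One level throughout, B3LYP-D3(BJ)/def2-SVP, gas phase, geometries and harmonic frequencies included; in this class one molecule passes through the saddle point; each barrier is taken from the minimum at the reactant end of the path. Zero-point energy is what a molecule's vibrations keep at absolute zero; a barrier takes in its change from starting point to saddle point. For this step the calculation gives 96.5 kcal/mol in electronic energy and 92.0 kcal/mol with zero-point energy: its correction is -4.5 kcal/mol. Among 387 steps of this class the correction runs from -3.4 kcal/mol to -1.6 kcal/mol in four cases of five, with -2.6 kcal/mol as its median; the step told here lies under that range. An estimate for a further step of the class: its electronic barrier with 2.6 kcal/mol taken off, give or take 1.0 kcal/mol; at least four counted steps in five bear that out. Here: 96.5 kcal/mol less 2.6 kcal/mol leaves 93.9 kcal/mol, against 92.0 kcal/mol computed: 1.9 kcal/mol apart, outside the margin.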